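Start with the drawn ring of `C[C@@H:4]1[C:9](=O)[NH:2][C@@H:8]1C`. C4 and C8 are neighbours, and each of them carries one methyl group and one hydrogen. C4 is also bonded to C9, the carbonyl carbon, and C8 is bonded to N2, which bears a hydrogen and is itself joined to C9. The products are `C/[CH:4]=[CH:8]\C` and `O=[C:9]=[NH:2]`, so the molecule comes apart into two fragments. C4-C9 breaks and C8-N2 breaks. C8-C4 rises to a double bond, with the two methyl groups on the same side of it, as they were in the starting material. N2-C9 rises to a double bond as well, next to the carbonyl oxygen that C9 already holds. At the saddle point the four reacting atoms, C4, C9, N2 and C8, form a ring of four.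

Two sigma bonds are given up and two pi bonds are made. How high is the climb to that saddle point? Where does the product pair lie against the starting ring? And how much does the answer depend on the level at which the energy is taken? The geometries were found at B3LYP-D3(BJ)/def2-SVP; every other level is a single-point energy on those structures. A word on conventions: energies are given in electronic energy at B3LYP-D3(BJ)/def2-SVP in the gas phase, unless something else is named, and a barrier is counted from the minimum at the reactant end of the path.

For the step at the geometry's own level, the calculation gives a 49.2 kcal/mol barrier in electronic energy above the minimum at the reactant end of the path at B3LYP-D3(BJ)/def2-SVP in the gas phase. The fragments come out with a reaction energy in electronic energy between the minima at the two ends of the path at B3LYP-D3(BJ)/def2-SVP in the gas phase that comes to 11.8 kcal/mol.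

Now the other levels, one after another, beginning with the nearest relative. With the correction term left off, in electronic energy in the gas phase, the change from B3LYP-D3(BJ)/def2-SVP to B3LYP/def2-SVP//B3LYP-D3(BJ)/def2-SVP moves the barrier, counted from the minimum at the reactant end of the path, by 0.4 kcal/mol, which counts as about the same. The calculation there finds a reaction energy in electronic energy between the minima at the two ends of the path at B3LYP/def2-SVP//B3LYP-D3(BJ)/def2-SVP in the gas phase that comes to 10.1 kcal/mol.

Next in line, in electronic energy in the gas phase, the change from B3LYP-D3(BJ)/def2-SVP to M06-2X/def2-TZVP//B3LYP-D3(BJ)/def2-SVP raises the barrier, counted from the minimum at the reactant end of the path, by 2.5 kcal/mol. For the fragments the calculation gives a reaction energy in electronic energy between the minima at the two ends of the path at M06-2X/def2-TZVP//B3LYP-D3(BJ)/def2-SVP in the gas phase that comes to 10.3 kcal/mol.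

For the remaining level, in electronic energy in the gas phase, the change from B3LYP-D3(BJ)/def2-SVP to ωB97M-V/def2-TZVP//B3LYP-D3(BJ)/def2-SVP raises the barrier, counted from the minimum at the reactant end of the path, by 2.6 kcal/mol. The accompanying result is a reaction energy in electronic energy between the minima at the two ends of the path at ωB97M-V/def2-TZVP//B3LYP-D3(BJ)/def2-SVP in the gas phase that comes to 11.9 kcal/mol.

Set side by side for this ring opening, on the geometries optimised at B3LYP-D3(BJ)/def2-SVP, the saddle point's and those of the minima on both sides, the barrier in electronic energy above the minimum at the reactant end of the path in the gas phase comes to 49.2 kcal/mol at B3LYP-D3(BJ)/def2-SVP, 49.7 kcal/mol at B3LYP/def2-SVP, 51.8 kcal/mol at M06-2X/def2-TZVP and 51.8 kcal/mol at ωB97M-V/def2-TZVP.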